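The first thought on seeing `c1cc(/C=N/NC([C@H]2CC(=O)N(C2)[c:4]2[cH:5][c:3](c(S(N)(=O)=O)c(c2)C)C)=O)ccc1.[CH3:7]>>CC1=C[C:4](N2C(C[C@@H](C2)C(N/N=C/c2ccccc2)=O)=O)[C@@H:5]([CH3:7])[C:3](C)=C1S(N)(=O)=O` would be a methyl radical adding to a ring carbon of the substrate. Such a step should trade the intact ring for a new carbon-carbon bond. The change drawn is an attack of a small carbon radical on a carbon of a six-membered aromatic ring. In the substrate, C5 carries a hydrogen and lies between C4, which bears the lactam nitrogen, and C3, which bears a methyl group. In the product, C5 holds both that hydrogen and the methyl carbon C7, and C5-C4 and C3-C5 are drawn as single bonds.

The forecaster pictured C7 approaching C5 roughly perpendicular to the ring. It expected spin on C4, C3 and the ring carbon para to C5. The nitrogen on C4 should stabilize the adjacent spin through its lone pair, but its amide character should weaken that donation. The methyl groups should add slight stabilization. The sulfonamide group meta to C5 should carry no spin, and the somewhat electron-poor ring should suit the weakly nucleophilic radical only slightly. The two flanking substituents should add a small cost to the approach. The forecaster assumed that dispersion attraction from the large molecule would pull the barrier down. It concluded that stabilization and attraction would roughly offset the flanking cost, so the barrier should stay close to that of the parent addition to benzene. The forecaster expected an early transition state, so the forming C5-C7 bond should remain long.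

The scale is gas-phase electronic energy, from the isolated molecules. The neural network potential OrbMol v2 yielded both energies and geometries. This step has a -18.1 kcal/mol reaction energy between the separated, relaxed molecules of the two sides. Addition at C5 faces a barrier of 6.1 kcal/mol. The blind guess of 7.0 kcal/mol for the barrier was 0.9 kcal/mol too high. The path started from a single initial conformer.

Two ring bonds flank the attacked carbon, with C5-C4 at 1.39 Å at the path's start and C3-C5 at 1.39 Å at the start of the path. The same pair shows C5-C4 at 1.41 Å at the saddle and C3-C5 at 1.41 Å at the transition state. Its single-bond form appears with C5-C4 measuring 1.50 Å at the product end of the path and C3-C5 at 1.51 Å in the path's last minimum. For the new bond, the calculation shows C5-C7 at 1.55 Å at the path's product end and C5-C7 at 2.19 Å at the transition state. The guess of 2.30 Å for C5-C7 turned out 0.11 Å too long. The potential stands in for ωB97M-V with def2-TZVPD. The energy of the separated reactants was raised by four tenths of a kcal/mol, to match DFT on similar steps.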